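`C1CC12[CH:6]=[CH:2][CH:4]=[CH:1]2.C[C:8](c1ccco1)=[S:7]`

The bonds I have to make are C6-C8 and C1-S7, and the whole job as drawn is `C1CC12[CH:6]=[CH:2][CH:4]=[CH:1]2.C[C:8](c1ccco1)=[S:7]>>C[C@:8]1(c2ccco2)[C@@H:6]2C3(CC3)[C@@H:1]([CH:4]=[CH:2]2)[S:7]1`. As drawn, from left to right, this step is a hetero-Diels-Alder reaction of a diene with a thiocarbonyl compound. The diene is `[CH:2]1=[CH:6]C2([CH:1]=[CH:4]1)CC2`. Its five-membered carbon ring holds C6, C2, C4, C1 and one spiro carbon, which is also a member of a three-membered ring. C6-C2 and C4-C1 are the two double bonds of the diene, with C2-C4 as the single bond between them. C6 and C1 are the diene's two ends: each carries one hydrogen and is bonded to the spiro carbon. The partner is `C[C:8](=[S:7])c1ccco1`, with a double bond between C8 and S7. C8 carries a methyl group and a furan ring, attached through the ring carbon next to the furan oxygen, while S7 has no other neighbour. The product is `C[C@@:8]1(c2ccco2)[S:7][C@@H:1]2[CH:4]=[CH:2][C@H:6]1C21CC1`. In it, C6-C2 drops to a single bond, C4-C1 drops to a single bond, and C8-S7 drops to a single bond, while C2-C4 rises to a double bond. C6 and C1 are the bridgeheads of a bicycle, joined by three bridges: C8 and S7 in one, C2 and C4 in another, and the spiro carbon alone in the third. C8 carries four different groups: the methyl group, the furan ring, S7 and C6. The drawing fixes the configuration at C8, C6 and C1. Electronic energies in the gas phase are used throughout; reaction energies are differences between the separate, relaxed molecules of the two sides; both levels are run on one set of geometries, from B3LYP-D3(BJ)/def2-SVP. This step's reaction energy reads -16.3 kcal/mol at B3LYP-D3(BJ)/def2-SVP and -10.5 kcal/mol at B3LYP-D3(BJ)/def2-TZVP: a shift of +5.8 kcal/mol. Among the 160 steps counted for this class, shifts run from +4.4 kcal/mol to +6.3 kcal/mol in eight cases of ten, with a median of +5.4 kcal/mol; among those counted, this step lies inside that span. Given a further step of the class, the estimate of the reaction energy at B3LYP-D3(BJ)/def2-TZVP is the value at B3LYP-D3(BJ)/def2-SVP plus 5.4 kcal/mol, with a margin of 1.0 kcal/mol, that span's farthest reach from its median; it is the shift's spread that the margin measures: how near either level comes to the true value is another matter. Applied to this step, the rule turns -16.3 kcal/mol into -10.9 kcal/mol (plus 5.4 kcal/mol), against -10.5 kcal/mol at B3LYP-D3(BJ)/def2-TZVP, a gap of 0.4 kcal/mol, inside the margin; without the median shift the two values lie 5.8 kcal/mol apart. With the geometries unchanged, a better level, ωB97M-V/def2-TZVP, gives this step a reaction energy of -22.0 kcal/mol.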